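Notes to self, one step to keep straight: `C[C:7](=[O:4])[CH2:3][B:8](Cl)Cl>>C[C:7]([O:4][B:8](Cl)Cl)=[CH2:3]`.

The forecaster's first thought was that the two chlorines would leave B8 very electron-poor. It reasoned that the carbonyl oxygen O4 would be pulled toward the empty boron orbital already in the reactant. From that the forecaster concluded that the boron-oxygen contact would form easily.

The step drawn here, read from left to right, is a 1,3-shift of boron from carbon to oxygen in an alpha-boryl ketone.

Reading the drawing: C3 is a methylene carbon, bonded to C7 and to B8. B8 carries two chlorines. C7 is the carbonyl carbon; it bears a methyl group and is double-bonded to O4. On the right-hand side B8 is bonded to O4, C3 is a methylene end double-bonded to C7, and the methyl group stays on C7. So B8-O4 forms and B8-C3 breaks; C7-O4 drops to a single bond and C3-C7 rises to a double bond. The atoms C3, C7 and O4 stay joined in a row, and boron moves from one end of that row to the other.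

The forecaster pictured boron sliding smoothly along that row, with the pi electrons shifting from the carbon-oxygen bond into the carbon-carbon bond. The forecaster argued that such a slide should need only a low barrier. It also reasoned that a boron-oxygen bond should be considerably stronger than a boron-carbon bond, so the product should lie well below the reactant. From there the forecaster concluded that the transition state should be early and should resemble the reactant. The forecaster expected B8-C3 to be only slightly stretched at that point, while B8-O4 should still be long compared with its final single bond.

Now the calculation, and the geometry comes first. What kind of point is the saddle? The optimised structure has a single imaginary frequency of 422i cm-1. Looking at that mode, of the stretching of the two forming and breaking bonds in the imaginary mode, B8-C3 makes up 89%.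

On the boron-carbon side the path opens with a B8-C3 distance of 1.57 Å at the reactant end of the path. Next comes a B8-C3 distance of 1.90 Å at the transition state. The forecast of 1.82 Å for B8-C3 came out 0.08 Å too short, which counts as a hit.

For the boron-oxygen bond, the reference is a B8-O4 distance of 1.34 Å at the product end of the path. Set against it stands a B8-O4 distance of 1.49 Å at the transition state. The forecast of 1.88 Å for B8-O4 came out 0.39 Å too long.

How far have the bonds come by then? By bond order is meant the Wiberg bond order in the IAO basis, by charge the IAO charge, at B3LYP-D3(BJ)/def2-SVP. The bonds at boron come in with a bond order of 0.78 for B8-O4 at the transition state and a bond order of 0.51 for B8-C3. Along the backbone the computed structure has a bond order of 1.38 for C3-C7 and a bond order of 1.24 for C7-O4. As progress, B8-O4 has made 64% of its change in bond order, and B8-C3 has made 48% of its change in bond order. On average the two forming and breaking bonds stand at 56% of their change in bond order. The calculation adds a synchronicity of 0.85 at the transition state.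

So where does the saddle point stand on the path? The blind forecast that the transition state would be early does not hold: the saddle point is central. At the transition state, B8-C3 is less advanced than B8-O4. Along the path the bonds change in one stage.

One line on charges, each beside its reactant value. The carbonyl oxygen comes with a charge of -0.40 e on O4 at the reactant end of the path, and then a charge of -0.36 e on O4 at the transition state. The methylene carbon comes with a charge of -0.46 e on C3 at the reactant end of the path, and then a charge of -0.42 e on C3 at the transition state.

Energies now. Energies are given in electronic energy at ωB97M-V/def2-TZVP//B3LYP-D3(BJ)/def2-SVP in the gas phase, unless something else is named, and a barrier is counted from the reactant at its lowest located minimum. For the overall balance of the step, the calculation places a -14.3 kcal/mol reaction energy in electronic energy between the separate, relaxed molecules of the two sides at ωB97M-V/def2-TZVP//B3LYP-D3(BJ)/def2-SVP in the gas phase.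

Two continuum media, each in two models, get a line each. Going from the gas phase to a conductor-like polarizable continuum model of acetonitrile at B3LYP-D3(BJ)/def2-SVP, in electronic energy, lowers the barrier, counted from the reactant at its lowest located minimum, by 1.8 kcal/mol. Going from the gas phase to the SMD (solvation model based on density) continuum model of acetonitrile at B3LYP-D3(BJ)/def2-SVP, in electronic energy, lowers the barrier, counted from the reactant at its lowest located minimum, by 1.9 kcal/mol. Going from the gas phase to a conductor-like polarizable continuum model of toluene at B3LYP-D3(BJ)/def2-SVP, in electronic energy, moves the barrier, counted from the reactant at its lowest located minimum, by 1.0 kcal/mol, which counts as about the same. Going from the gas phase to the SMD (solvation model based on density) continuum model of toluene at B3LYP-D3(BJ)/def2-SVP, in electronic energy, moves the barrier, counted from the reactant at its lowest located minimum, by 0.9 kcal/mol, which counts as about the same.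

The height of the climb itself is what remains, method by method. With the saddle point and the minima on both sides kept as optimised at B3LYP-D3(BJ)/def2-SVP, the barrier in electronic energy above the reactant at its lowest located minimum in the gas phase comes to 13.3 kcal/mol at B3LYP-D3(BJ)/def2-SVP, 12.6 kcal/mol at B3LYP/6-31G(d), 12.8 kcal/mol at B3LYP-D3(BJ)/6-31G(d), 9.9 kcal/mol at PBE0-D3(BJ)/def2-SVP and 10.9 kcal/mol at ωB97M-V/def2-TZVP. The blind forecast of 7.0 kcal/mol for the barrier in electronic energy above the reactant at its lowest located minimum at ωB97M-V/def2-TZVP//B3LYP-D3(BJ)/def2-SVP in the gas phase came out 3.9 kcal/mol too low.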